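How high is the barrier for this step, `n1c(Cl)nc2ncn(Cc3ccccc3CCl)c2[c:2]1[Cl:4].c1[c:9](ccc(c1)F)[O-:5]>>n1cn(Cc2c(cccc2)CCl)c2[c:2]([O:5][c:9]3ccc(F)cc3)nc(nc21)Cl.[Cl-:4]`, and how long are the two changing bonds at the transition state?

Let us begin where the forecaster began, with nothing but the structures. On seeing them, the forecaster thought of how strongly C2 would be activated. It reasoned that the ring nitrogens and the second ring chlorine would draw electron density from C2, and that the nitrogens should take up the negative charge.

The step is an attack of an anion at an aromatic carbon that bears a halogen.

Now read the drawing for yourself. In the reactants C2 carries Cl4, and O5 carries the negative charge of the 4-fluorophenoxide. In the products C2 is bonded to O5, and Cl4 is a chloride ion. So C2-O5 forms and C2-Cl4 breaks.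

Back to the forecaster and the height of the barrier. The forecaster pictured the 4-fluorophenoxide as a delocalized and rather soft oxygen nucleophile. It expected the fluorine to change little. The forecaster reasoned that the oxygen would have to give up part of its charge, and that this should cost something. It assumed that the two partners would bind each other well, and that this binding should add to what the barrier had to overcome. The forecaster argued that the ring would accept charge so well that these costs should be kept in check.

The forecaster then turned to the two bonds. It expected the carbon-oxygen bond to be substantially formed at the saddle point, but longer than a normal aryl ether bond. The forecaster judged that the carbon-chlorine bond should show a moderate stretch beyond its usual length. It reasoned that the loss of chloride should run along with the addition in a fairly synchronous way.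

Keep those expectations in mind as we go to the numbers.

Behind both energies and geometries stands OrbMol v2, a neural network potential. Gas-phase electronic energy is meant, counted from the complex of the two partners.

The overall step comes out at a -36.4 kcal/mol reaction energy, between the minima at either end, where the products stay together as one complex. For the climb itself the calculation arrives at a 4.4 kcal/mol barrier. The blind forecast of 9.0 kcal/mol for the barrier came out 4.6 kcal/mol too high. Just one starting conformer and arrangement of the partners was followed.

Next, the forming bond. The computed saddle point shows C2-O5 measuring 1.99 Å in the transition state. The guess of 1.82 Å for C2-O5 came out 0.17 Å too short. For the finished bond there is a C2-O5 distance of 1.33 Å at the path's product end.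

GFN2-xTB yielded the Wiberg bond orders and the charges. Around O5 the saddle point shows C2-O5 with a bond order of 0.32 in the transition structure, beside C9-O5 with a bond order of 1.25.

Last comes the breaking bond, where the computed structure has C2-Cl4 with a bond order of 0.91. For the intact bond there is a C2-Cl4 distance of 1.73 Å at the start of the path, and the saddle point shows C2-Cl4 measuring 1.77 Å at the transition state. The forecast of 2.08 Å for C2-Cl4 lay 0.31 Å too long. The potential imitates ωB97M-V in def2-TZVPD. The energy of the saddle point was lowered by three tenths of a kcal/mol, to agree with DFT on similar steps.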